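A: Start with what the forecaster could see: the two structures, the bond that changes, the level and the medium.

B: And what stayed hidden from it?

A: Every number of the calculation. It had only the drawing to reason from.

B: Then show me the drawing.

A: The step as drawn is `C[C@@:9](c1ccncc1)([C:7](=[O:6])[O-:8])[N+:1](=O)[O-]>>C[C:9](c1ccncc1)=[N+:1]([O-])[O-].[C:7](=[O:6])=[O:8]`.

B: Name it.

A: As drawn, from left to right, this step is a loss of carbon dioxide from a nitroacetate anion.

B: Walk me round the left side.

A: C9 carries a methyl group, a pyridine ring, a nitro group through N1, and the carboxylate carbon C7. C7 bears O6 and O8, and the negative charge is drawn on O8. The bond that breaks is C7-C9. On the right, C9 is drawn with a double bond to N1, which carries two negatively charged oxygens. C7-O8 goes from a single to a double bond, and O6, C7 and O8 make up carbon dioxide.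

B: What did the forecaster make of the broken bond?

A: The forecaster reasoned that both electrons of C7-C9 would stay with C9. It argued that the nitro group would take up that pair as a nitronate. It expected the pyridine ring to spread the charge as a second sink.

B: And the height of the barrier?

A: The forecaster reasoned that those two groups would bring the barrier below that of an unactivated carboxylate.

B: What about the geometry at the saddle point?

A: The forecaster reasoned that C7 would have to travel a good part of the way first. It expected the carbon dioxide fragment to be almost linear by then. It expected a late transition state, with C9 almost planar.

B: Now the calculation. How high is the climb?

A: For the energies, unless something else is named, barriers are counted from the reactant at its lowest located minimum and given in electronic energy, in a conductor-like polarizable continuum model of water, at ωB97M-V/def2-TZVP//B3LYP-D3(BJ)/ma-def2-SVP (with p functions on hydrogen); the geometries were optimised in that medium too. The calculation gives a 14.8 kcal/mol barrier in electronic energy above the reactant at its lowest located minimum at ωB97M-V/def2-TZVP//B3LYP-D3(BJ)/ma-def2-SVP (with p functions on hydrogen) in a conductor-like polarizable continuum model of water. The blind forecast of 20.0 kcal/mol for the barrier in electronic energy above the reactant at its lowest located minimum at ωB97M-V/def2-TZVP//B3LYP-D3(BJ)/ma-def2-SVP (with p functions on hydrogen) in a conductor-like polarizable continuum model of water proved 5.2 kcal/mol too high.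

B: And the two ends of the step?

A: Between them stands a reaction energy of 8.3 kcal/mol in electronic energy between the separate, relaxed molecules of the two sides at ωB97M-V/def2-TZVP//B3LYP-D3(BJ)/ma-def2-SVP (with p functions on hydrogen) in a conductor-like polarizable continuum model of water.

B: Is the saddle point a true one?

A: The optimised structure has a single imaginary frequency of 352i cm-1.

B: What happens to the breaking bond on the way there?

A: The stretch runs from C7-C9 measuring 1.59 Å at the reactant end of the path to C7-C9 measuring 2.14 Å at the transition state. The forecast of 2.15 Å for C7-C9 proved 0.01 Å too long, which counts as a hit.

B: Now the electrons.

A: As a convention, the charges are IAO charges and the bond orders are of Wiberg's kind, in the IAO basis, at B3LYP-D3(BJ)/ma-def2-SVP (with p functions on hydrogen). Side by side stand C7 with a charge of 0.52 e at the reactant end of the path and C7 with a charge of 0.60 e at the transition state. The other end of the breaking bond has C9 with a charge of 0.02 e at the reactant end of the path and C9 with a charge of -0.06 e at the transition state.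

B: What do the bonds around those two atoms look like at the saddle point?

A: The carbon dioxide fragment has O8-C7 with a bond order of 1.75 and C7-O6 with a bond order of 1.74. Toward the nitro group the calculation has C9-N1 with a bond order of 1.11.

B: And the breaking bond itself?

A: The saddle point has C7-C9 with a bond order of 0.31. C7-C9 has made 63% of its change in bond order.

B: What is the shape of the path, and where on it does the saddle point stand?

A: The path runs in one stage. The blind forecast that the transition state would be late holds: the saddle point is late.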